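A: Start with `Cc1c[o:8][cH:4][c:7]1N`. It is a five-membered ring with one oxygen, O8. C4 is bonded to O8 and carries H4. Its ring neighbour C7 carries the amino group. The methyl group sits on the next ring carbon, beyond C7.

B: And the product?

A: `CC1=C[O+:8]=[C-:4][C@@H:7]1N`. H4 moves from one ring carbon to its neighbour. C4-H4 breaks and C7-H4 forms. C7 ends up with four single bonds, to the amino group, to the former H4 and to two ring carbons. C4 keeps only its two ring partners and is drawn with a negative charge beside a positively charged O8. The three atoms C4, C7 and H4 make up the ring of the transition state.

B: What would one expect from the drawings alone?

A: The forecaster reasoned that the ring would give up its cyclic stabilisation and that the charge-separated product would lie high in energy. It thought the amino group could offer no help once it stood on a saturated carbon. It pictured the hydrogen in a tight bridge between the two carbons, so it expected a very costly climb. The forecaster argued that such a high-lying product should place the transition state close to the product side. It held that the breaking bond would have to weaken ahead of the growth of the new bond. It expected one saddle point and no pause on the way.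

B: Conventions, then the path.

A: For the energies, barriers are counted from the minimum at the reactant end of the path; unless something else is named they are given in electronic energy, in the gas phase, at B3LYP-D3(BJ)/def2-SVP. For the bonds, bond orders are Wiberg bond orders in the IAO basis.

B: Where does H4 stand near the start of the stretch?

A: The calculation gives a point there: at 8% of the stretch of the path in which the bonds change the electronic energy at B3LYP-D3(BJ)/def2-SVP in the gas phase is 42.7 kcal/mol above the minimum at the reactant end of the path, with C7-H4 at 1.74 Å (bond order 0.07), C4-H4 at 1.14 Å (0.87).

B: Next I would look at the same two distances near the product end, with the energy beside them.

A: According to the calculation, at 96% of that stretch the energy is 67.0 kcal/mol, with C7-H4 at 1.14 Å (bond order 0.81), C4-H4 at 1.86 Å (0.09).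

B: Where between those points does the top lie?

A: By the calculation, the transition state comes at 59% of the stretch of the path in which the bonds change. On its position, the blind forecast that the transition state would be late holds: judged by how far the bond changes have come, the transition state is late.

B: How high is the top?

A: The calculation gives a 69.1 kcal/mol barrier in electronic energy above the minimum at the reactant end of the path at B3LYP-D3(BJ)/def2-SVP in the gas phase. On the same geometries it also gives a 64.1 kcal/mol barrier in electronic energy above the minimum at the reactant end of the path at ωB97M-V/def2-TZVP//B3LYP-D3(BJ)/def2-SVP in the gas phase.

B: And the guessed height?

A: On that, the blind forecast of 70.0 kcal/mol for the barrier in electronic energy above the minimum at the reactant end of the path at B3LYP-D3(BJ)/def2-SVP in the gas phase came out 0.9 kcal/mol too high, which counts as a hit.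

B: How do the two bonds to H4 compare on the way?

A: The calculation finds that C4-H4 is half changed at 43% of the stretch of the path in which the bonds change, and that C7-H4 is half changed at 46% of that stretch. At the top, C4-H4 and C7-H4 are about equally far along at the transition state. On the sequence, the blind forecast that C4-H4 would change before C7-H4 along the path stays open: the calculation does not settle it.

B: And the number of stages?

A: On that, the forecast that the path would run in one stage holds: along the path the bonds change in one stage.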